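The acetoxy member: `CC(=O)O[C:5](/[CH:1]=[N:6]/C)=[C:4](C)[CH3:9]>>CC(=O)O/[C:5](=[CH:1]/[NH:6]C)[C:4](C)=[CH2:9]`. The trifluoromethyl member: `C/[N:6]=[CH:1]/[C:5](C(F)(F)F)=[C:4](C)[CH3:9]>>C[NH:6]/[CH:1]=[C:5](/C(F)(F)F)[C:4](C)=[CH2:9]`.

One class holds both reactions shown: taken from left to right as drawn, either one is a [1,5] sigmatropic shift of hydrogen from a methyl group, cis to the imine carbon and facing the lone pair of nitrogen, to the nitrogen of a 1-azadiene, giving a dienamine.

One group on C5 is all that separates the two structures: the acetoxy member has an acetoxy group there, bound through oxygen, and the trifluoromethyl member has a trifluoromethyl group, bound through carbon. On the left-hand side of each reaction stands an imine: N6 is doubly bonded to C1, C1 is joined to C5, C5 is doubly bonded to C4, and C4 carries the methyl group C9, with H9 among its hydrogens. On the right-hand side stands a dienamine: the former H9 is bonded to N6, and C9 is a methylene end. The bond changes are the same in both reactions. H9-N6 forms and H9-C9 breaks. C9-C4 rises to a double bond, and C5-C1 rises to a double bond. C4-C5 drops to a single bond, and C1-N6 drops to a single bond. The changed group is on C5 on both sides of each reaction. C5 is itself an atom whose bonds change: on the left-hand side its double bond runs to C4, on the right-hand side to C1. C9 and N6, the two atoms that exchange H9, are each one atom removed from C5, C9 through C4 and N6 through C1.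

Either member's reaction energy is a difference between the reactant and the product, each at its lowest located minimum: right-hand side less left-hand side; a difference of 1.0 kcal/mol or less is too close to call; above that, the lower reaction energy is the more negative or less positive one; what is compared throughout is the electronic reaction energy in the gas phase; structures are not part of the comparison: reactants and products are those optimised at B3LYP-D3(BJ)/def2-SVP for both levels.

At B3LYP-D3(BJ)/def2-SVP, 5.0 kcal/mol is computed as the reaction energy of the acetoxy member, -2.2 kcal/mol as that of the trifluoromethyl member: the trifluoromethyl member is lower in reaction energy by 7.2 kcal/mol.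

The acetoxy member's reaction energy at B3LYP-D3(BJ)/def2-TZVP amounts to 4.8 kcal/mol, the trifluoromethyl member's to -2.2 kcal/mol; the two differ by 7.0 kcal/mol, with the trifluoromethyl member the lower.

The difference, the trifluoromethyl member's reaction energy less the acetoxy member's, is itself a reaction energy: that of a formal exchange, the trifluoromethyl member's reaction run forwards and the acetoxy member's run backwards.

Between B3LYP-D3(BJ)/def2-SVP and B3LYP-D3(BJ)/def2-TZVP the shifts in reaction energy are -0.2 kcal/mol for the acetoxy member, 0.0 kcal/mol for the trifluoromethyl member; with its sign, the difference is -7.2 kcal/mol before and -7.0 kcal/mol after the change, 0.2 kcal/mol apart.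

Within the class (57 counted pairs from 46 reactions), one reaction energy shifts by 0.3 kcal/mol and a pair's difference by 0.2 kcal/mol (median sizes); in eight pairs out of ten the difference changes by 0.8 kcal/mol at most; ranking is possible at B3LYP-D3(BJ)/def2-SVP for 50 pairs: at B3LYP-D3(BJ)/def2-TZVP the ranking comes out the same in 46, opposite in none, too close to call in 4; this pair was itself counted.

For one more pair from the class, no correction is applied: the difference at B3LYP-D3(BJ)/def2-SVP is taken over at B3LYP-D3(BJ)/def2-TZVP, and eight times out of ten that misses by 0.8 kcal/mol or less; the ranking is kept in 46 of 50 ranked pairs; for a single reaction energy the median shift is 0.3 kcal/mol, above the difference's 0.2 kcal/mol yet under two times that; what is measured is the change of level, not the error of either level.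

Held against that rule, this pair's difference changes by 0.2 kcal/mol, within the rule's 0.8 kcal/mol; the trifluoromethyl member stays the lower member, at B3LYP-D3(BJ)/def2-SVP and at B3LYP-D3(BJ)/def2-TZVP.

How often such an estimate holds was counted on some computed cases of the class; for further cases it may hold less often.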